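Let us put the step on the board and read it from left to right: `C=C[N:7]=[N+:9]=[N-:3].COC(=O)C[C:6]#[CH:4]>>C=C[n:7]1[n:9][n:3][c:6](CC(=O)OC)[cH:4]1`.

On the azide, N7 carries the vinyl group, N3 stands at the open end of the chain with nothing further on it, and N9 sits between them. On the alkyne, C6 carries a methylene group that bears the ester group, and C4 at the terminal end carries a hydrogen and nothing else. On the right, N7, N9, N3, C6 and C4 stand in one ring of five atoms. N7-C4 is a new bond and N3-C6 is a new bond, so two bonds form. The vinyl group stays on N7, and the methylene group with its ester stays on C6.

As drawn, from left to right, this step is a 1,3-dipolar cycloaddition of an azide to an alkyne.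

The saddle point and the minima on both sides were optimised at B3LYP-D3(BJ)/def2-SVP, and every other level here is a single point on those geometries. Two questions now stand on the board. How high is the saddle point? And how far does that number differ from level to level?

Unless something else is named, an energy here is an electronic energy at B3LYP-D3(BJ)/def2-SVP in the gas phase and a barrier is counted from the separated molecules. The optimisation's own level starts us off with a barrier that comes to 14.2 kcal/mol above the separated molecules, in electronic energy at B3LYP-D3(BJ)/def2-SVP in the gas phase. The first single point keeps the basis set of the optimisation and gives a barrier that comes to 19.0 kcal/mol above the separated molecules, in electronic energy at B3LYP/def2-SVP//B3LYP-D3(BJ)/def2-SVP in the gas phase. The second keeps the functional of the optimisation, changes the basis set, and has a barrier that comes to 17.7 kcal/mol above the separated molecules, in electronic energy at B3LYP-D3(BJ)/def2-TZVP//B3LYP-D3(BJ)/def2-SVP in the gas phase. The third changes functional and basis set alike, and there the calculation arrives at a barrier that comes to 20.4 kcal/mol above the separated molecules, in electronic energy at ωB97M-V/def2-TZVP//B3LYP-D3(BJ)/def2-SVP in the gas phase.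

What about the two ends of the step, the separate molecules on the left and the ring on the right? The optimisation's own level has a -75.4 kcal/mol reaction energy between the separate, relaxed molecules of the two sides, in electronic energy at B3LYP-D3(BJ)/def2-SVP in the gas phase. The first single point shows a -70.1 kcal/mol reaction energy between the separate, relaxed molecules of the two sides, in electronic energy at B3LYP/def2-SVP//B3LYP-D3(BJ)/def2-SVP in the gas phase. The second shows a -67.9 kcal/mol reaction energy between the separate, relaxed molecules of the two sides, in electronic energy at B3LYP-D3(BJ)/def2-TZVP//B3LYP-D3(BJ)/def2-SVP in the gas phase. The third shows a -75.5 kcal/mol reaction energy between the separate, relaxed molecules of the two sides, in electronic energy at ωB97M-V/def2-TZVP//B3LYP-D3(BJ)/def2-SVP in the gas phase.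

How far does each barrier stand from the one at the optimisation's own level? We keep the same order of levels. From B3LYP-D3(BJ)/def2-SVP to B3LYP/def2-SVP//B3LYP-D3(BJ)/def2-SVP the barrier, counted from the separated molecules, rises by 4.8 kcal/mol; both barriers are in electronic energy in the gas phase. For the second single point, from B3LYP-D3(BJ)/def2-SVP to B3LYP-D3(BJ)/def2-TZVP//B3LYP-D3(BJ)/def2-SVP the barrier, counted from the separated molecules, rises by 3.5 kcal/mol; both barriers are in electronic energy in the gas phase. And for the third, from B3LYP-D3(BJ)/def2-SVP to ωB97M-V/def2-TZVP//B3LYP-D3(BJ)/def2-SVP the barrier, counted from the separated molecules, rises by 6.2 kcal/mol; both barriers are in electronic energy in the gas phase.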